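What exactly changes, atom by atom, when this nitrile imine becomes the azine?

Take the reaction as drawn, `C[C:7]#[N+:1][N-:8][C:4](c1cc(F)cc(F)c1)=[C:9](C)[CH3:6]>>C/[CH:7]=[N:1]/[N:8]=[C:4](/c1cc(F)cc(F)c1)[C:9](C)=[CH2:6]`, and begin with the groups around its reacting atoms. The step drawn here, read from left to right, is a [1,6] shift of hydrogen from a methyl group, cis to the dipole on the far carbon of the vinyl group, to the nitrile carbon of an N-vinyl nitrile imine, giving an azine. This shift is one of two rival steps of this nitrile imine, and this calculation does not show it to beat the other, ring closure to a 4H-pyrazole.

C7, the carbon that receives the hydrogen, carries a methyl group. N1 bears the formal positive charge of the dipole, and N8 the formal negative charge. C4 holds a phenyl ring with two fluorine atoms. C9 carries two methyl groups, and C6 is the carbon of one of them. H6 is one of the three hydrogens on C6. The product is a neutral molecule with no formal charge on N1 or N8.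

One bond breaks and one forms: H6-C6 breaks, and H6-C7 is the new bond. The rest of the change lies in the chain between C6 and C7. N1-C7 is a triple bond in the reactant and a double bond in the product. C4-N8 rises to a double bond, where the reactant has a single bond. C9-C4 drops to a single bond from the double bond of the reactant. C6-C9 rises to a double bond, which leaves C6 as a methylene end. The three double bonds of the product chain alternate with single bonds from C7 to C6.

Both reaction energies are differences between the reactant and the product, each at its lowest located minimum, product side less reactant side; the geometries, the harmonic frequencies and the energies all come from one level, B3LYP-D3(BJ)/def2-SVP in the gas phase; in this class one molecule becomes another. The electronic reaction energy of this step, -21.0 kcal/mol, becomes -20.4 kcal/mol with zero-point energy: the correction amounts to +0.6 kcal/mol. The correction is a change in zero-point energy, the energy that every vibration keeps even at absolute zero: as many molecules leave as entered, and what changes is how stiff the vibrations are. Whatever the class, over 17,607 computed steps in which one molecule becomes another, the largest with 26 non-hydrogen atoms, the corrections have 0.0 kcal/mol as their median, and four in five of them lie from -0.9 kcal/mol to +1.9 kcal/mol; for a step whose class is not counted, that gives the rule by the count of molecules: the electronic reaction energy as it stands, margin 1.9 kcal/mol. For the 99 steps counted in this class alone the correction has a median of +0.7 kcal/mol and spans +0.3 kcal/mol to +1.0 kcal/mol in four cases of five; this step lies inside that range. The reaction energy with zero-point energy of a further step of this class is estimated as its electronic reaction energy plus 0.7 kcal/mol, the margin being 0.4 kcal/mol (how far that range reaches from its median: at least four in five of the counted steps stay within that margin); a margin here is on the correction alone, not on the reaction energy's own accuracy; a class whose margin is over half of its median (0.4 kcal/mol on 0.7 kcal/mol) settles the correction's sign in four cases of five and leaves its size between +0.3 kcal/mol and +1.0 kcal/mol: the sign carries over, the amount does not. This step by the count of molecules: -21.0 kcal/mol unchanged, against -20.4 kcal/mol from the calculation, a gap of 0.6 kcal/mol, inside the count's margin of 1.9 kcal/mol. With the class known, -21.0 kcal/mol plus 0.7 kcal/mol comes to -20.3 kcal/mol, which leaves 0.1 kcal/mol to the computed -20.4 kcal/mol, inside the class's margin of 0.4 kcal/mol; here the class's rule comes nearer.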